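Which bonds have to be made and broken in `CC(C)O[C:7](=[O:3])[CH:5]=[C:9]=[O:1].CC(=O)OC[CH:2]=[O:8]>>CC(=O)OC[C@H:2]1[O:3][C:7](OC(C)C)=[CH:5][C:9](=[O:1])[O:8]1`: is O3-C2 among them, and C9-O8? As drawn, from left to right, this step is a [4+2] cycloaddition of an alpha-oxoketene with a carbonyl compound to a 1,3-dioxin-4-one.

Start with the left side. What is `CC(C)O[C:7](=[O:3])[CH:5]=[C:9]=[O:1]`? It is an isopropyl ester whose ester carbon, C7, holds the carbonyl oxygen O3 and the isopropoxy oxygen. C7 is joined to C5, a carbon with one hydrogen, and C5 is doubly bonded to the ketene carbon C9, which carries O1 by a double bond. And its partner, `CC(=O)OC[CH:2]=[O:8]`? That is an aldehyde: C2 carries one hydrogen, the double bond to O8, and a methylene group with an acetoxy group on it.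

Now the answer to your question: yes, both. O3-C2 is a new bond, and C9-O8 is a new bond. You will find no bond of either reactant gone outright; the other changes you can read off the drawing are changes of bond order. O3-C7 drops to a single bond, C5-C9 drops to a single bond, C2-O8 drops to a single bond, and C7-C5 rises to a double bond.

What do you get on the right? The product `CC(=O)OC[C@@H:2]1[O:8][C:9](=[O:1])[CH:5]=[C:7](OC(C)C)[O:3]1` has a six-membered ring, running C2, O3, C7, C5, C9, O8. In it, C7 carries the isopropoxy group, and C9 carries O1 as a carbonyl oxygen. C2 stands between the two ring oxygens with its hydrogen and the acetoxymethyl group, and it is a stereocentre, drawn in one configuration.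

All energies are electronic energies in the gas phase; one set of geometries, optimised at B3LYP-D3(BJ)/def2-SVP, serves both levels; reaction energies are differences between the separate, relaxed molecules of the two sides. From M06-2X/def2-TZVP to ωB97M-V/def2-TZVP this step's reaction energy goes from -21.8 kcal/mol to -20.3 kcal/mol, a shift of +1.5 kcal/mol. In this class, with 473 steps counted, the shift has its median at +1.9 kcal/mol; +1.2 kcal/mol to +2.5 kcal/mol holds eight of ten; this step is among those counted and lies inside that span. For a further step in this class, add 1.9 kcal/mol to the value at M06-2X/def2-TZVP, and the result estimates that step's reaction energy at ωB97M-V/def2-TZVP, usually to within 0.7 kcal/mol, as far as that span reaches from the median; the margin tells how well the one level can stand in for the other in this class, not how accurate either is. Applied to this step, the rule turns -21.8 kcal/mol into -19.9 kcal/mol (plus 1.9 kcal/mol); the calculation at ωB97M-V/def2-TZVP has -20.3 kcal/mol, 0.4 kcal/mol away, inside the margin.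

How often such an estimate holds was counted on some computed cases of the class; for further cases it may hold less often.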